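Which bonds have to be made and broken, and between which atoms, when `C=C[N:4]=[N+:2]=[N-:6].NC(=O)[CH:8]=[CH2:7]>>C=C[N:4]1[N:2]=[N:6][C@H:8](C(N)=O)[CH2:7]1` is read from left to right?

The step drawn here, read from left to right, is a 1,3-dipolar cycloaddition of an azide to an alkene.

Two bonds have to be made: N4-C7 forms, and N6-C8 forms. Neither exists on the left of the arrow, and each joins a nitrogen of one molecule to a carbon of the other. Nothing breaks outright: every pair of atoms bonded on the left stays bonded on the right. Two drawn double bonds give way: N4-N2 drops to a single bond, and C7-C8 drops to a single bond.

Now look at the two molecules. The azide is `C=CN=[N+]=[N-]`, or with its labels `C=C[N:4]=[N+:2]=[N-:6]`, a chain of three nitrogens in the order N4, N2, N6. N4 carries a vinyl group, whose carbon-carbon double bond has no labels and stays as it is. N2, the middle nitrogen, bears the formal positive charge. N6, the open end of the chain, bears the formal negative charge and has no substituent.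

The alkene is acrylamide, `C=CC(N)=O`, with its reacting atoms labelled in `NC(=O)[CH:8]=[CH2:7]`. C7 is the methylene end, with two hydrogens, and it is the carbon that bonds to N4. C8 carries one hydrogen and a primary amide group, attached through the carbonyl carbon, and it is the carbon that bonds to N6.

The product is `C=C[N:4]1[CH2:7][C@@H:8](C(N)=O)[N:6]=[N:2]1`. What is new in it is a five-membered ring of N4, N2, N6, C8 and C7, closed by the two new bonds. N4 now bears the vinyl group and two ring bonds, the formal charges are gone, and N2 and N6 share a double bond in the ring. C8 is now a stereocentre, bearing hydrogen and the amide group, and it is drawn as one configuration.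

B3LYP-D3(BJ)/def2-SVP for energies, geometries and harmonic frequencies alike, ideal gases at 298.15 K and 1 atm each; in this class two molecules meet at the saddle point, and barriers count from the separated molecules. The Gibbs free energy of activation is the electronic barrier plus the changes in zero-point energy and thermal enthalpy, plus the entropy term, which is minus the temperature times the change in entropy. A correction of +13.4 kcal/mol leads from 10.3 kcal/mol in electronic energy to 23.7 kcal/mol in free energy. The entropy term alone comes to +12.8 kcal/mol: at the saddle point two molecules move as one unit, and free motion has turned into vibration. 470 reactions counted for the class: a median correction of +13.9 kcal/mol, four in five between +12.9 kcal/mol and +15.1 kcal/mol; here it lies inside that range. Among these reactions a correction of +13.9 kcal/mol brought the electronic barrier to the one in free energy, within a margin of 1.2 kcal/mol, in at least four cases in five. 10.3 kcal/mol plus 13.9 kcal/mol makes 24.2 kcal/mol; computed: 23.7 kcal/mol; the gap, 0.5 kcal/mol, lies inside the margin.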